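Describe the path of the step `O=C1CC[N+:1](=[CH2:7])[N-:4]1.CNC(=O)[CH:6]=[CH2:8]>>CNC(=O)[C@H:6]1[CH2:7][N:1]2CCC(=O)[N:4]2[CH2:8]1` from the reactant end to the product end, bond by bond.

The first partner is a five-membered ring that holds two nitrogen atoms, a carbonyl group and two methylene groups. In `O=C1CC[N+:1](=[CH2:7])[N-:4]1`, N1 carries the formal plus charge and a double bond to the methylene end C7, which stands outside the ring. N4 is bonded to N1, carries the formal minus charge and stands next to the ring carbonyl carbon. In `CNC(=O)[CH:6]=[CH2:8]`, C6 carries the methylcarbamoyl group and C8 is the methylene end of the double bond, with two hydrogens and no other group.

The step drawn here, read from left to right, is a 1,3-dipolar cycloaddition of an azomethine imine to an alkene.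

Read from the drawing, two bonds form, C7-C6 and N4-C8. C7-N1 drops to a single bond. C6-C8 drops to a single bond. N1 and N4 stay bonded to each other, and C6 now links C7 to C8, so a second ring closes in `CNC(=O)[C@H:6]1[CH2:7][N:1]2CCC(=O)[N:4]2[CH2:8]1`. There the methylcarbamoyl group stays on C6, and the ring carbonyl group stays next to N4. The transition state of this path is endo, and in it the carbonyl of the methylcarbamoyl group is s-cis to the reacting double bond C6-C8.

Here the level is B3LYP-D3(BJ)/def2-SVP in the gas phase, energies are told in electronic energy and a barrier is measured from the complex of the two partners, save where something else is named. The bond orders are of Wiberg's kind, in the IAO basis.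

Consider the two pairs of atoms that meet, C7 with C6 and N4 with C8. 1% into the stretch of the path in which the bonds change, the electronic energy at B3LYP-D3(BJ)/def2-SVP in the gas phase stands at 2.3 kcal/mol above the complex of the two partners; C7-C6 is 2.83 Å long (bond order 0.05), N4-C8 is 2.52 Å long (0.09).

Where does the transition state lie? The transition state is reached at 46% of the stretch of the path in which the bonds change.

How high does it stand? The path has a barrier that comes to 10.0 kcal/mol in electronic energy above the complex of the two partners at B3LYP-D3(BJ)/def2-SVP in the gas phase. Beside that figure stands a barrier that comes to 12.5 kcal/mol in electronic energy above the complex of the two partners at ωB97M-V/def2-TZVP//B3LYP-D3(BJ)/def2-SVP in the gas phase.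

Is this transition state early or late? Early or late is judged here by the bond orders: on average the two forming bonds have come 37% of their way at the transition state (early under 40%, late over 60%), which makes it early; the place on the way, in per cent of the stretch, is a second measure.

Do C7-C6 and N4-C8 change together or one after the other? Along the path N4-C8 and C7-C6 change together. The path has a single stage. Each forming bond has its own mark on the stretch. C7-C6 has made half of its change by 56% of the stretch of the path in which the bonds change, and N4-C8 has made half of its change by 53% of that stretch.

Return to the same pairs, C7 with C6 and N4 with C8. 100% into the stretch of the path in which the bonds change, the electronic energy at B3LYP-D3(BJ)/def2-SVP in the gas phase stands at 21.9 kcal/mol below the complex of the two partners; C7-C6 is 1.58 Å long (bond order 0.94), N4-C8 is 1.50 Å long (0.94).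

The point at 100% of that stretch is not the path's end: its energy stands 9.7 kcal/mol above the minimum at the product end of the path. For the whole step the calculation finds a reaction energy that comes to -31.6 kcal/mol in electronic energy between the minima at the two ends of the path at B3LYP-D3(BJ)/def2-SVP in the gas phase.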